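`Fc1ccccc1[C:5]#[N+:9][S-:8].c1coc([CH:2]=[CH2:7])n1>>Fc1ccccc1[C:5]1=[N:9][S:8][C@@H:2](c2ncco2)[CH2:7]1`

`Fc1ccccc1[C:5]#[N+:9][S-:8].C[CH:2]=[CH2:7]>>C[C@H:2]1[S:8][N:9]=[C:5](c2ccccc2F)[CH2:7]1`

Each of the two reactions drawn here, read from left to right, is a 1,3-dipolar cycloaddition of a nitrile sulfide to an alkene.

Same in both reactions: the nitrile sulfide. Its chain runs C5, N9, S8, with a formal plus charge on N9 and a formal minus charge on S8, and C5 carries a phenyl ring with fluorine ortho to the attachment point. Its partner each time is an alkene with one substituent: C7 is the bare methylene end, and C2 is the carbon bearing one hydrogen and the substituent.

Two bonds form: C5-C7 joins the carbon end of the chain to the methylene end, and S8-C2 joins the sulfur end to the substituted alkene carbon. No bond breaks. C7-C2 drops to a single bond. C5-N9 is drawn triple on the left and double on the right.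

The one group that changes sits directly on C2, a reacting atom that takes a new bond in S8-C2. In the oxazol-2-yl member it is a five-membered oxazole ring, joined through the ring carbon between its oxygen and nitrogen. In the methyl member it is a plain methyl group, and the alkene is propene.

Each product is a five-membered ring of C5, N9, S8, C2 and C7, with the fluorophenyl ring on C5. C2 is now a stereocentre, holding hydrogen, S8, C7 and the group.

For either member a barrier is the height above the separated molecules; electronic energy and the level B3LYP-D3(BJ)/def2-SVP apply to every barrier here; a gap is called only where it is larger than 1.0 kcal/mol; the energies in both media rest on the geometries optimised in the gas phase.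

The oxazol-2-yl member's barrier stands at 2.4 kcal/mol and the methyl member's at 5.4 kcal/mol in the gas phase, a gap of 3.0 kcal/mol with the oxazol-2-yl member as the lower.

In a conductor-like polarizable continuum model of toluene the barrier is 3.5 kcal/mol for the oxazol-2-yl member and 6.3 kcal/mol for the methyl member: the oxazol-2-yl member has the lower barrier, by 2.8 kcal/mol.

Going from the gas phase to the conductor-like model of toluene, the barrier of the oxazol-2-yl member moves by +1.1 kcal/mol, that of the methyl member by +0.9 kcal/mol; the gap, the methyl member's barrier less the oxazol-2-yl member's, goes from +3.0 kcal/mol to +2.8 kcal/mol: a move of 0.2 kcal/mol.

Across 522 counted pairs of 364 reactions in this class, the same change of medium moves a barrier by 1.5 kcal/mol in the median and a pair's gap by 0.3 kcal/mol, sizes without sign; eight of ten gaps move by 0.6 kcal/mol or less; the order that is called in the gas phase, in 284 pairs, stands in the conductor-like model of toluene in 258, is turned round in none and is too close to call in 26; this pair is one of those counted.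

If a further pair of this class is in question, what the gap is in the gas phase serves as the estimate in the conductor-like model of toluene, and eight of ten stay within 0.6 kcal/mol of that; a single barrier is another matter: its median move, 1.5 kcal/mol, is at least twice the gap's, 0.3 kcal/mol; the 0.6 kcal/mol comes from the spread of the gaps' moves and says nothing of the error of the continuum model.

This pair's gap moves by 0.2 kcal/mol, within the allowance of 0.6 kcal/mol; the order of the two holds, with the oxazol-2-yl member the lower in the gas phase as in the conductor-like model of toluene.

How often such an estimate holds was counted on some computed cases of the class; for further cases it may hold less often.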